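Before anything else, I look at what sits around the reacting atoms in `CNC(=O)[C@H]1C[C@@H:1]2[CH:2]=[CH:8][C@H:4]1[N:6]=[N:9]2>>CNC(=O)[C@H]1C[CH:1]=[CH:2][CH:8]=[CH:4]1.[N:9]#[N:6]`. N9 sits on C1 and N6 sits on C4, and those two nitrogens make up the azo bridge. C1 has a ring methylene as its neighbour. C4 stands next to the ring carbon that bears the methylamide group. C2 and C8 are the two alkene carbons of the other bridge. C1-N9 and N6-C4 are the bonds that break, and the two nitrogens leave as dinitrogen. C1-C2 rises to a double bond, C4-C8 rises to a double bond, and C8-C2 drops to a single bond. The ring left behind has six atoms and carries a diene and the methylamide group.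

The step drawn here, read from left to right, is a retro-Diels-Alder loss of dinitrogen from the bridged adduct of an azine and an alkene or allene.

The forecaster thought this loss of nitrogen should be about as easy as a fragmentation gets. It reasoned that two weak carbon-nitrogen bonds would be traded for a very strong triple bond and a new carbon-carbon pi system. The forecaster expected the methylamide group to be too remote to change the character of the step. It also expected the alkene in the other bridge to help the barrier a little. The forecaster reasoned that the new triple bond and the diene would outweigh the two lost sigma bonds by a wide margin.

What follows is electronic energy at ωB97M-V/def2-TZVP on geometries from B3LYP-D3(BJ)/def2-SVP in the gas phase, with each barrier counted from the reactant at its lowest located minimum, wherever nothing else is named. On that footing, the step needs an 11.4 kcal/mol barrier at ωB97M-V/def2-TZVP//B3LYP-D3(BJ)/def2-SVP in the gas phase, in electronic energy, above the reactant at its lowest located minimum. The blind forecast of 21.0 kcal/mol for the barrier in electronic energy above the reactant at its lowest located minimum at ωB97M-V/def2-TZVP//B3LYP-D3(BJ)/def2-SVP in the gas phase lies 9.6 kcal/mol over the calculated value.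

Next come the other kinds of energy for the same saddle point. With zero-point energy in, the step has a 9.5 kcal/mol barrier at ωB97M-V/def2-TZVP//B3LYP-D3(BJ)/def2-SVP in the gas phase, in electronic energy with zero-point energy, above the reactant at its lowest located minimum. The enthalpy of activation is the heat content of the saddle point minus that of the reactant, with zero-point and thermal energy included at both ends. Put that way, the step has a 9.8 kcal/mol barrier at ωB97M-V/def2-TZVP//B3LYP-D3(BJ)/def2-SVP in the gas phase, in enthalpy, above the reactant at its lowest located minimum. Free energy brings a 9.2 kcal/mol barrier at ωB97M-V/def2-TZVP//B3LYP-D3(BJ)/def2-SVP in the gas phase, in free energy (harmonic, 1 atm), above the reactant at its lowest located minimum. A separate treatment of the low modes brings a 9.2 kcal/mol barrier at ωB97M-V/def2-TZVP//B3LYP-D3(BJ)/def2-SVP in the gas phase, in free energy (low modes after Grimme, 1 atm), above the reactant at its lowest located minimum. Switching the standard state gives a 9.2 kcal/mol barrier at ωB97M-V/def2-TZVP//B3LYP-D3(BJ)/def2-SVP in the gas phase, in free energy (harmonic, 1 M), above the reactant at its lowest located minimum. With both changes made, the step has a 9.2 kcal/mol barrier at ωB97M-V/def2-TZVP//B3LYP-D3(BJ)/def2-SVP in the gas phase, in free energy (low modes after Grimme, 1 M), above the reactant at its lowest located minimum.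

Where does the count start? The reactant end of the path is a starting point of its own. Counted from there, the step has an 11.4 kcal/mol barrier at ωB97M-V/def2-TZVP//B3LYP-D3(BJ)/def2-SVP in the gas phase, in electronic energy, above the minimum at the reactant end of the path.

Now to where the step leads. The step comes out at a -36.5 kcal/mol reaction energy at B3LYP-D3(BJ)/def2-SVP in the gas phase, in electronic energy, between the minima at the two ends of the path. The step also has a -38.9 kcal/mol reaction energy at ωB97M-V/def2-TZVP//B3LYP-D3(BJ)/def2-SVP in the gas phase, in electronic energy, between the minima at the two ends of the path. The two sides show a -38.7 kcal/mol reaction energy at ωB97M-V/def2-TZVP//B3LYP-D3(BJ)/def2-SVP in the gas phase, in electronic energy, between the separate, relaxed molecules of the two sides. The blind forecast of -48.0 kcal/mol for the reaction energy in electronic energy between the separate, relaxed molecules of the two sides at ωB97M-V/def2-TZVP//B3LYP-D3(BJ)/def2-SVP in the gas phase lies 9.3 kcal/mol under the calculated value.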